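Notes to self, nitrone step. Two bonds have to be made to get across `C/[CH:1]=[N+:9](/C)[O-:7].CO[C:3](C)=[CH2:5]>>CO[C@:3]1(C)[O:7][N:9](C)[C@H:1](C)[CH2:5]1`: C1-C5 and O7-C3. The step drawn here, read from left to right, is a 1,3-dipolar cycloaddition of a nitrone to an alkene.

Reading the left side atom by atom. In `C/[CH:1]=[N+:9](/C)[O-:7]`, C1 carries a methyl group and one hydrogen and is double-bonded to N9. N9 carries the second methyl group and the formal positive charge, and O7, singly bonded to N9, holds the formal negative charge. In `CO[C:3](C)=[CH2:5]`, C3 carries a methoxy group and a methyl group and is double-bonded to C5, a methylene end. So C5 ends up on C1, and O7 ends up on C3. No drawn bond breaks outright: C1-N9 drops to a single bond, and C5-C3 drops to a single bond. Both formal charges are gone on the right side, where N9 and O7 are neutral in `CO[C@:3]1(C)[O:7][N:9](C)[C@H:1](C)[CH2:5]1`.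

The ring in the drawn product has five members. Going round it: O7 to N9, N9 to C1, C1 to C5, C5 to C3, C3 back to O7. C3 ends up with two oxygens on it, O7 and the methoxy oxygen, plus its methyl group and C5. C1 and C3 are drawn as stereocentres. The transition state in the calculation is the endo one, with the methyl group on C3 as the reference group.

A note on conventions: what follows is electronic energy at B3LYP-D3(BJ)/def2-SVP in the gas phase, with each barrier counted from the complex of the two partners, wherever nothing else is named. Also, the bond orders are of Wiberg's kind, in the IAO basis.

Now to C1 with C5 and O7 with C3, the two pairs that have to bond. The point at 1% of the stretch of the path in which the bonds change has an electronic energy at B3LYP-D3(BJ)/def2-SVP in the gas phase of 7.5 kcal/mol above the complex of the two partners, with 2.69 Å for C1-C5 (bond order 0.06), 2.59 Å for O7-C3 (0.05).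

Where does the transition state lie? The transition state comes at 38% of the stretch of the path in which the bonds change.

How high does it stand? The calculation gives a barrier that comes to 16.7 kcal/mol above the complex of the two partners, in electronic energy at B3LYP-D3(BJ)/def2-SVP in the gas phase. A second level gives a barrier that comes to 19.8 kcal/mol above the complex of the two partners, in electronic energy at ωB97M-V/def2-TZVP//B3LYP-D3(BJ)/def2-SVP in the gas phase.

How far have the two forming bonds come at that saddle point? The two forming bonds have made 34% of their change in bond order at the transition state, on average: by that measure (under 40% early, over 60% late) it is early; where it lies on the way, in per cent of the stretch, is another measure. Along the path the bonds change in one stage.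

Next stop on the path: C1-C5 and O7-C3 again, the two bonds to read. The point at 52% of the stretch of the path in which the bonds change has an electronic energy at B3LYP-D3(BJ)/def2-SVP in the gas phase of 13.7 kcal/mol above the complex of the two partners, with 1.96 Å for C1-C5 (bond order 0.63), 2.13 Å for O7-C3 (0.40).

At 52% of that stretch the path is not yet at its end: the energy there lies 38.4 kcal/mol above the minimum at the product end of the path. The step comes with a -24.7 kcal/mol reaction energy between the minima at the two ends of the path, in electronic energy at B3LYP-D3(BJ)/def2-SVP in the gas phase.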